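The ring in which the bonds change at the transition state has five atoms, three from the azide and two from the cyclopropene, in the reaction `Fc1cccc([N:4]=[N+:9]=[N-:6])c1.C[C:7]1=[CH:5]C1>>C[C@@:7]12C[C@@H:5]1[N:4](c1cccc(F)c1)[N:9]=[N:6]2`. The azide is a chain of three nitrogens. N4 carries the aryl ring, N9 stands in the middle with a formal positive charge, and N6 sits at the free end with a formal negative charge. The fluorine stands meta to N4 on the aryl ring, and no bond to it changes. The partner is a three-membered carbon ring with a double bond between C5 and C7. C7 carries the methyl group, C5 carries one hydrogen, and a methylene carbon closes the ring. The step is a cycloaddition, in which the two ends of the nitrogen chain meet the two ends of that double bond. N4-C5 forms, so the nitrogen with the aryl ring ends up on the carbon with the hydrogen. N6-C7 forms, so the free end of the chain ends up on the carbon with the methyl group. That carbon then has four bonds to heavy atoms: to the methyl carbon, the methylene carbon, C5 and N6. Two bonds form and no bond breaks outright. C5-C7 drops to a single bond, and N4-N9 drops to a single bond. N9 stays bonded to both of its neighbours, and the product carries no formal charges. The product is a bicycle: a five-membered ring of N4, N9, N6, C7 and C5 shares the C5-C7 bond with the three-membered ring, which remains in place with its methylene carbon. Energies are electronic, at B3LYP-D3(BJ)/def2-SVP; the barrier is counted from the complex of the two partners; each number in a solvent rests on single points at the gas-phase geometries and is set against the gas phase; 0.5 kcal/mol or less counts as about the same. The calculation gives this step a barrier of 15.3 kcal/mol in the gas phase. Acetonitrile raises the barrier by 0.5 kcal/mol in the conductor-like model and lowers it by 0.2 kcal/mol in SMD: both count as about the same as in the gas phase. Toluene raises the barrier by 0.3 kcal/mol in the conductor-like model and lowers it by 0.6 kcal/mol in SMD: the first counts as about the same as in the gas phase. In the conductor-like model the barrier comes out about the same in acetonitrile and in toluene: 0.2 kcal/mol apart. By charge is meant the IAO charge. The labelled atoms are the azide nitrogens N4, N9 and N6 and the ring carbons C5 and C7; at them N4-C5 and N6-C7 form, C5-C7 and N4-N9 drop to a single bond, and N6-N9, drawn double on both sides, changes in its computed bond order. Signs aside, the labelled atoms bear 0.25 e less charge at the transition state than at the reactant end of the path. Of every 100 steps computed alike whose labelled atoms bear over 0.10 e less charge, signs aside, at the transition state, acetonitrile in the conductor-like model lowers the barrier in 31, leaves it about the same in 36 and raises it in 33: this step is one of the 36 with about the same barrier; in SMD acetonitrile leaves this step's barrier about the same.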